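As drawn in `C[C:3](=[O:5])[O:9][C@@H:4](c1cccc(Cl)c1)[CH3:2]>>C[C:3]([OH:5])=[O:9].Clc1cccc([CH:4]=[CH2:2])c1`, two groups sit on the reacting atoms: C4 bears a chlorophenyl ring, with the chlorine meta to C4, and the carbonyl carbon C3 bears a methyl group.

The step drawn here, read from left to right, is an ester pyrolysis (syn elimination of an acid from a carboxylic or carbonic ester).

The reactant `C[C:3](=[O:5])[O:9][C@H:4]([CH3:2])c1cccc(Cl)c1` is the acetate of a secondary benzylic alcohol, and C4 is its one stereocentre. C2 is the methyl carbon next to C4, and H2 is one of its three hydrogens. O5 is the carbonyl oxygen of the ester, and O9 is the ester oxygen that links C3 to C4. The product side holds two molecules: acetic acid `C[C:3](=[O:9])[OH:5]` and the meta-chlorinated styrene `[CH2:2]=[CH:4]c1cccc(Cl)c1`. The new bond is H2-O5, which makes O5 the hydroxyl oxygen of the acid. H2-C2 breaks, and C4-O9 breaks, parting the acid from the styrene. C2-C4 rises to a double bond, the vinyl group of the styrene, with C2 as its methylene end and the ring on C4. The stereocentre at C4 is gone on this side. O9-C3 rises to a double bond, which makes O9 the carbonyl oxygen of the acid, and C3-O5 drops to a single bond. At the transition state the reacting atoms form a ring of six atoms.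

The class is one in which one molecule becomes two; both reaction energies are differences between the separate, relaxed molecules of the two sides, product side less reactant side; geometries, harmonic frequencies and energies are all computed at B3LYP-D3(BJ)/def2-SVP in the gas phase; each species counts as an ideal gas at 1 atm, 298.15 K. This step's reaction energy is 19.3 kcal/mol in electronic energy and 5.2 kcal/mol in free energy: a correction of -14.1 kcal/mol. The entropy term alone comes to -12.1 kcal/mol: two molecules move and turn freely where one did, and what was vibration is now free motion; the remaining -2.0 kcal/mol of the correction comes from zero-point energy and thermal enthalpy. Taking every class together, over 8,144 computed steps in which one molecule becomes two, none larger than 24 non-hydrogen atoms, around a median of -15.1 kcal/mol, four in five of the corrections lie from -17.1 kcal/mol to -13.3 kcal/mol; for a step whose class is not counted, that gives: electronic reaction energy less 15.1 kcal/mol, margin 2.0 kcal/mol. That margin comes from the steps counted, most of which lose a small molecule, and does not hold for every class: many steps that split a molecule take off about 18 kcal/mol. The 226 steps counted for this class have their median correction at -14.9 kcal/mol, and four in five of the corrections lie between -15.9 kcal/mol and -14.0 kcal/mol; this step lies inside that range. The reaction energy in free energy of a further step of this class is estimated by its electronic reaction energy less 14.9 kcal/mol, the margin being 1.0 kcal/mol, as far as that range reaches from the median; the two margins come from how far the corrections scatter; the error of the level itself is in neither. On this step the coarser rule gives 4.2 kcal/mol against 5.2 kcal/mol computed: 1.0 kcal/mol apart, inside the coarser rule's margin of 2.0 kcal/mol. The class's rule yields 19.3 kcal/mol less 14.9 kcal/mol, that is 4.4 kcal/mol, and leaves 0.8 kcal/mol to the computed 5.2 kcal/mol: inside the class's margin of 1.0 kcal/mol; here the class's rule comes nearer.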